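Question: for the addition of `CC(=O)C=[N+]=[N-]` to `C=CSC`, how high is the barrier, and how does the number move when the level of theory is changed on the same optimised geometries?

Answer. Start with the structures as drawn. In `CC(=O)[CH:1]=[N+:7]=[N-:3]` the carbon C1 carries one hydrogen and an acetyl group, and it is double-bonded to N7, which bears the formal positive charge. N7 is in turn double-bonded to the terminal N3, which bears the formal negative charge. In `CS[CH:4]=[CH2:8]` the alkene carbon C4 carries a methylthio group and one hydrogen, while C8 is an unsubstituted methylene end. The product is `CS[C@H:4]1[N:3]=[N:7][C@@H:1](C(C)=O)[CH2:8]1`. To reach it, C1-C8 forms and N3-C4 forms, two new bonds in the same step. The acetyl-bearing carbon is then joined to the methylene carbon, and the terminal nitrogen to the sulfur-bearing carbon. C1-N7 drops to a single bond, and C8-C4 drops to a single bond as well. At the saddle point the reacting atoms C1, N7, N3, C4 and C8 form a ring of five atoms, and the acetyl carbonyl group is s-trans to the reacting C1-N7 double bond. The saddle point and the minima on both sides were optimised at B3LYP-D3(BJ)/def2-SVP in the gas phase; every other level is a single point on those geometries.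

What height does each level assign to this saddle point? How far does each of the other two levels move the barrier against the geometry's own level, and in which direction? What does each give for the reaction energy?

A convention comes before any energy: barriers are counted from the separated molecules; unless something else is named they are given in electronic energy, in the gas phase, at B3LYP-D3(BJ)/def2-SVP.

For the barriers, the calculation gives that on the geometries optimised at B3LYP-D3(BJ)/def2-SVP, the saddle point's and those of the minima on both sides, the barrier in electronic energy above the separated molecules in the gas phase comes to 12.8 kcal/mol at B3LYP-D3(BJ)/def2-SVP, 12.0 kcal/mol at PBE0-D3(BJ)/def2-SVP and 19.8 kcal/mol at ωB97X-D/def2-TZVP.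

The reaction energies come next, in the same order of levels. The calculation gives a reaction energy in electronic energy between the separate, relaxed molecules of the two sides at B3LYP-D3(BJ)/def2-SVP in the gas phase that comes to -27.4 kcal/mol. The next level yields a reaction energy in electronic energy between the separate, relaxed molecules of the two sides at PBE0-D3(BJ)/def2-SVP//B3LYP-D3(BJ)/def2-SVP in the gas phase that comes to -35.5 kcal/mol. The remaining level yields a reaction energy in electronic energy between the separate, relaxed molecules of the two sides at ωB97X-D/def2-TZVP//B3LYP-D3(BJ)/def2-SVP in the gas phase that comes to -29.0 kcal/mol.

Now the shifts of the barrier against the geometry's own level. According to the calculation, going from B3LYP-D3(BJ)/def2-SVP to PBE0-D3(BJ)/def2-SVP//B3LYP-D3(BJ)/def2-SVP, in electronic energy in the gas phase, moves the barrier, counted from the separated molecules, by 0.8 kcal/mol, which counts as about the same. According to the calculation, going from B3LYP-D3(BJ)/def2-SVP to ωB97X-D/def2-TZVP//B3LYP-D3(BJ)/def2-SVP, in electronic energy in the gas phase, raises the barrier, counted from the separated molecules, by 7.1 kcal/mol.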